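Two bonds have to be made in `O=C1CC[N+:4](=[CH2:3])[N-:7]1.C[Se][CH:1]=[CH2:8]>>C[Se][C@H:1]1[CH2:3][N:4]2CCC(=O)[N:7]2[CH2:8]1`: C3-C1 and N7-C8. Nothing is drawn as breaking outright, yet C3-N4 drops to a single bond and C1-C8 drops to a single bond. The step drawn here, read from left to right, is a 1,3-dipolar cycloaddition of an azomethine imine to an alkene.

Now read the partners, as you would at the board. The azomethine imine `[CH2:3]=[N+:4]1CCC(=O)[N-:7]1` has a ring of five atoms, with a carbonyl group and two methylene groups in it. Its ring nitrogen N4 carries the formal plus charge and the exocyclic methylene carbon C3. Its neighbour N7 carries the formal minus charge and is bonded to the carbonyl carbon. In the alkene `[CH2:8]=[CH:1][Se]C`, C1 bears the methylseleno group and C8 is the bare methylene end. Do you see what the drawing asks for? C3 ends up bonded to C1, and N7 ends up bonded to C8. The azomethine imine brings C3, N4 and N7 to the new ring, and the alkene brings C1 and C8. The product `C[Se][C@H:1]1[CH2:3][N:4]2CCC(=O)[N:7]2[CH2:8]1` has two five-membered rings that share an edge. The new ring runs C1, C3, N4, N7, C8, and it shares N4 and N7 with the old ring. The selenium atom and its methyl group stay on C1 throughout the drawing. The transition state studied here is the exo one.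

You need the ground rules next. The level is B3LYP-D3(BJ)/def2-SVP in the gas phase, the energies are given in electronic energy and a barrier is counted from the complex of the two partners, unless something else is named. Bond orders are Wiberg bond orders in the IAO basis.

Now walk along the path, with your eye on C3-C1 and N7-C8. 2% of the way along the stretch of the path in which the bonds change, the electronic energy at B3LYP-D3(BJ)/def2-SVP in the gas phase lies 8.0 kcal/mol above the complex of the two partners; C3-C1 measures 2.78 Å (bond order 0.05), N7-C8 measures 2.61 Å (0.06).

Where, then, does the transition state lie? The transition state lies at 46% of the stretch of the path in which the bonds change.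

How high is that saddle point? The calculation gives a barrier of 18.6 kcal/mol in electronic energy above the complex of the two partners at B3LYP-D3(BJ)/def2-SVP in the gas phase. Right beside it stands a barrier of 20.7 kcal/mol in electronic energy above the complex of the two partners at ωB97M-V/def2-TZVP//B3LYP-D3(BJ)/def2-SVP in the gas phase.

Is the transition state early or late, judged by the two forming bonds? Early or late is judged here by the bond orders: on average the two forming bonds have come 38% of their way at the transition state (early under 40%, late over 60%), which makes it early; the place on the way, in per cent of the stretch, is a second measure. The path has a single stage.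

Now return to C3-C1 and N7-C8. 76% of the way along the stretch of the path in which the bonds change, the electronic energy at B3LYP-D3(BJ)/def2-SVP in the gas phase lies 3.1 kcal/mol above the complex of the two partners; C3-C1 measures 1.74 Å (bond order 0.85), N7-C8 measures 1.92 Å (0.69).

The point at 76% of that stretch is not the path's end: its energy stands 32.6 kcal/mol above the minimum at the product end of the path. The step has a reaction energy of -29.5 kcal/mol in electronic energy between the minima at the two ends of the path at B3LYP-D3(BJ)/def2-SVP in the gas phase.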